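`C[C:2]#[N+:9][O-:1].O=C1CCC[CH:7]=[C:5]1F`

Two bonds have to be made: C2-C5 forms and O1-C7 forms. No bond of either molecule is broken outright. The partners are `C[C:2]#[N+:9][O-:1]` and `O=C1CCC[CH:7]=[C:5]1F`, and the product is `C[C:2]1=[N:9][O:1][C@@H:7]2CCCC(=O)[C@:5]12F`.

What do the drawn structures say about the other bonds? In the starting material C2 is joined to N9 by a triple bond, and in the product C2-N9 drops to a double bond. The ring alkene C5-C7 drops to a single bond. C5 carries the fluorine and stands next to the carbonyl carbon; C7 carries a hydrogen.

What closes? O1, N9 and C2 sit in a row in one partner, C5 and C7 are neighbours in the other, so the two new bonds join the ends of the one to the ends of the other. At the saddle point the reacting atoms form a ring of five atoms. In the product this ring shares C5 and C7 with the six-membered carbocycle, and both carbons are stereocentres.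

Where do the geometries come from? The saddle point and the minima on both sides were optimised at B3LYP-D3(BJ)/def2-SVP in the gas phase. Every other level named below is a single point on those structures.

How are the energies counted? Throughout, energies are given in electronic energy at B3LYP-D3(BJ)/def2-SVP in the gas phase, unless something else is named, and a barrier is counted from the separated molecules.

How high is the barrier, and what does each level make of it? In the calculation, with the saddle point and the minima on both sides kept as optimised at B3LYP-D3(BJ)/def2-SVP, the barrier in electronic energy above the separated molecules in the gas phase comes to 7.0 kcal/mol at B3LYP-D3(BJ)/def2-SVP, 14.2 kcal/mol at B3LYP/6-31G(d) and 5.7 kcal/mol at B3LYP-D3(BJ)/6-31G(d).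

What is released once both bonds are closed? The geometry's own level yields a -37.8 kcal/mol reaction energy in electronic energy between the separate, relaxed molecules of the two sides at B3LYP-D3(BJ)/def2-SVP in the gas phase. The second level has a -33.4 kcal/mol reaction energy in electronic energy between the separate, relaxed molecules of the two sides at B3LYP/6-31G(d)//B3LYP-D3(BJ)/def2-SVP in the gas phase. The third comes out with a -41.1 kcal/mol reaction energy in electronic energy between the separate, relaxed molecules of the two sides at B3LYP-D3(BJ)/6-31G(d)//B3LYP-D3(BJ)/def2-SVP in the gas phase.

How does each of the other two barriers stand against that of the geometry's own level? In electronic energy in the gas phase, the change from B3LYP-D3(BJ)/def2-SVP to B3LYP/6-31G(d)//B3LYP-D3(BJ)/def2-SVP raises the barrier, counted from the separated molecules, by 7.2 kcal/mol. For the remaining level, in electronic energy in the gas phase, the change from B3LYP-D3(BJ)/def2-SVP to B3LYP-D3(BJ)/6-31G(d)//B3LYP-D3(BJ)/def2-SVP lowers the barrier, counted from the separated molecules, by 1.3 kcal/mol.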